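`C[c:9]1[n:3][n:7](-c2cccc(-c3ccoc3)c2)[c:5](=O)[o:6]1>>C[C:9]#[N+:3][N-:7]c1cccc(-c2ccoc2)c1.O=[C:5]=[O:6]`

`C[c:9]1[n:3][n:7](-c2cccc(Br)c2)[c:5](=O)[o:6]1>>C[C:9]#[N+:3][N-:7]c1cccc(Br)c1.O=[C:5]=[O:6]`

Taken from left to right as drawn, the one reaction is a loss of carbon dioxide from a 1,3,4-oxadiazol-2(3H)-one to a nitrile imine and so is the other.

Both members start from the same five-membered ring, which runs C9, N3, N7, C5, O6 and back to C9. C9 carries a methyl group, C5 a carbonyl oxygen and N7 a benzene ring. The left-hand side of each reaction is that single ring compound. The right-hand side is two molecules. One is carbon dioxide, built from C5, O6 and the carbonyl oxygen. The other is an open chain of C9, N3 and N7, with the methyl group at one end, the benzene ring at the other, a plus charge on N3 and a minus charge on N7.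

The bond changes are the same in both reactions. C9-O6 and N7-C5 break, which opens the ring and splits the molecule in two. C5-O6 rises to a double bond, and C9-N3 is a triple bond on the right-hand side.

One group separates the two members: a 3-furyl group in the 3-furyl member, a bromine atom in the bromo member. On each side it stands on the benzene ring, meta to the ring carbon bonded to N7. It is therefore on none of the atoms whose bonds change and next to none of them. It sits further off, with three ring carbons between it and N7.

Which member has the lower, that is the more negative, reaction energy is said only for differences above 1.0 kcal/mol; the level B3LYP-D3(BJ)/def2-SVP and the gas phase are common to the four reaction energies; both reaction energies are defined alike: the difference between the separate, relaxed molecules of the two sides, with the left-hand side subtracted; the structures of reactants and products were optimised once, at B3LYP-D3(BJ)/def2-SVP, and their harmonic frequencies come from that level too; the conditions behind a free energy are an ideal gas at 1 atm for each molecule, and 298.15 K; two product molecules have more free motion than the one reactant had, and only the free energy counts that gain of entropy.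

In electronic energy, 45.1 kcal/mol is computed as the reaction energy of the 3-furyl member, 43.9 kcal/mol as that of the bromo member: the bromo member is lower in reaction energy by 1.2 kcal/mol.

In free energy the reaction energy of the 3-furyl member is 28.7 kcal/mol and that of the bromo member 27.2 kcal/mol; the two differ by 1.5 kcal/mol, with the bromo member the lower.

Run the bromo member's reaction forwards and the 3-furyl member's backwards, on paper: the energy of that exchange is the bromo member's reaction energy less the 3-furyl member's.

On going from electronic energy to free energy the reaction energy of the 3-furyl member shifts by -16.4 kcal/mol, the one of the bromo member by -16.7 kcal/mol; the difference reads -1.2 kcal/mol in electronic energy and -1.5 kcal/mol in free energy and so changes by 0.3 kcal/mol.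

From 41 reactions of this class 86 pairs were formed and counted: the median shift of a reaction energy is 16.4 kcal/mol in size, the median change of a difference 0.3 kcal/mol; eight in ten differences change by 0.7 kcal/mol or less; ranking is possible in electronic energy for 49 pairs: in free energy the ranking comes out the same in 44, opposite in none, too close to call in 5; this pair was itself counted.

If the pair is a new one of this class, take the difference as it stands in electronic energy and use that value in free energy: eight pairs out of ten stay within 0.7 kcal/mol; of the 49 ranked pairs the ranking survives in 44; one reaction energy alone shifts by 16.4 kcal/mol in the median, at least double the 0.3 kcal/mol of a difference; whether the harmonic treatment is right in itself, these counts do not say.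

This pair: a change of 0.3 kcal/mol in the difference, within the 0.7 kcal/mol that covers eight pairs in ten; and the bromo member keeps the lower reaction energy from electronic energy to free energy.

How often such an estimate holds was counted on some computed cases of the class; for further cases it may hold less often.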